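Two groups sit on the reacting ring in `O=[N+]([O-])c1ccc(-[c:3]2[o:5][c:8](=O)[s:9][n:6]2)s1>>O=[C:8]=[O:5].O=[N+]([O-])c1ccc([C:3]#[N+:6][S-:9])s1`: C3 carries a thiophene ring, and C8 carries a doubly bonded oxygen outside the reacting ring. The step drawn here, read from left to right, is a loss of carbon dioxide from a 1,3,4-oxathiazol-2-one to a nitrile sulfide. The thiophene joins C3 through a carbon next to its sulfur, and a nitro group stands on the other carbon next to that sulfur. The reactant is a single molecule built on a five-membered heterocycle of one oxygen, one sulfur, one nitrogen and two carbons. Around this ring, C3 is bonded to O5, O5 to C8, C8 to S9, S9 to N6, and N6 back to C3 by a bond drawn double. The three ring heteroatoms, O5, S9 and N6, carry no substituents. Two molecules stand on the product side. One is carbon dioxide, made up of C8, O5 and the carbonyl oxygen of the reactant. The other is the nitrile sulfide, in which the nitrothiophene unit sits on C3, C3 is triple-bonded to N6, and S9 is the terminal atom on N6. N6 bears a positive formal charge and S9 a negative one. Two ring bonds break, C3-O5 and S9-C8. No bond joins atoms that were apart in the reactant. C8-O5 rises to a double bond, and C3-N6 rises to a triple bond. The comparison is of electronic energies in the gas phase; a reaction energy is the difference between the separate, relaxed molecules of the two sides; both levels are run on one set of geometries, from B3LYP-D3(BJ)/def2-SVP. This step's reaction energy is 17.8 kcal/mol at M06-2X/def2-TZVP and 23.1 kcal/mol at ωB97M-V/def2-TZVP: a shift of +5.3 kcal/mol. Within the class, over 261 counted steps, the shift has a median of +4.7 kcal/mol, eight of ten from +4.4 kcal/mol to +5.0 kcal/mol; among those counted, this step lies over that span. For a further step in this class, the class's rule gives its reaction energy at ωB97M-V/def2-TZVP as the one at M06-2X/def2-TZVP plus 4.7 kcal/mol; the margin is 0.3 kcal/mol, as far as that span reaches from the median; the margin tells how well the one level can stand in for the other in this class, not how accurate either is. On this step: 17.8 kcal/mol plus 4.7 kcal/mol gives 22.5 kcal/mol, against 23.1 kcal/mol at ωB97M-V/def2-TZVP, a gap of 0.6 kcal/mol, outside the margin.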